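`c1ccc([NH2+:4][BH3-:8])cc1.COC[N:1]=[CH2:3]`

H4-N1 and H8-C3 have to form, H4-N4 and B8-H8 have to break, and all four belong to one drawn step: `c1ccc([NH2+:4][BH3-:8])cc1.COC[N:1]=[CH2:3]>>c1ccc([NH:4][BH2:8])cc1.COC[NH:1][CH3:3]`. As drawn, from left to right, this step is a transfer of two hydrogens from an amine borane to an imine.

Take nothing on trust and read the drawing atom by atom. On one side stands `[BH3-:8][NH2+:4]c1ccccc1`. Its N4 carries the benzene ring, B8 and two hydrogens, one of them H4, and its B8 carries three hydrogens, one of them H8. N4 bears a formal positive charge and B8 a formal negative one. On the other side stands `[CH2:3]=[N:1]COC`, where N1 is joined by a double bond to C3, the methylene end, and by a single bond to a carbon that bears the methoxy group. H4 has to pass from N4 to N1, and H8 from B8 to C3, so C3-N1 drops to a single bond. The drawing ends with `BNc1ccccc1` and `CNCOC`. It leaves open how high the path climbs and how the four bonds share out the change.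

Two conventions come next. Unless something else is named, an energy here is an electronic energy at B3LYP-D3(BJ)/def2-SVP in the gas phase and a barrier is counted from the complex of the two partners. By bond order is meant the Wiberg bond order in the IAO basis, by charge the IAO charge.

Which atoms deserve the closest look on the climb? H4 and H8, the two that must change partner. How far does H4 stand from N1, and H8 from C3? At 25% of the stretch of the path in which the bonds change, the electronic energy at B3LYP-D3(BJ)/def2-SVP in the gas phase is 9.4 kcal/mol above the complex of the two partners, with H4-N1 at 1.61 Å (bond order 0.16), H8-C3 at 1.95 Å (0.09), H4-N4 at 1.06 Å (0.72), B8-H8 at 1.24 Å (0.87).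

Where does the transition state lie? 50% of the stretch of the path in which the bonds change lies before the transition state. How high is it? The calculation gives a barrier of 14.6 kcal/mol at B3LYP-D3(BJ)/def2-SVP in the gas phase, in electronic energy, above the complex of the two partners. Right beside that stands a barrier of 19.7 kcal/mol at ωB97M-V/def2-TZVP//B3LYP-D3(BJ)/def2-SVP in the gas phase, in electronic energy, above the complex of the two partners. How far have the bond changes come at that point? Judged by how far the bond changes have come at the transition state, 37% on average (under 40% early, over 60% late), the transition state is early; the per cent of the stretch says where it lies on the way, which is another measure. Has one of H4-N1, H8-C3, H4-N4 and B8-H8 got further than the others there? H4-N1, H8-C3, H4-N4 and B8-H8 are about equally far along at the transition state.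

Do the two new bonds, H4-N1 and H8-C3, change one after the other, or together? Along the path H4-N1 and H8-C3 change together. Where does each reach its midpoint? H4-N1 is half changed at 54% of the stretch of the path in which the bonds change, and H8-C3 is half changed at 57% of that stretch. And the two bonds that break, H4-N4 and B8-H8? H4-N4 is half changed at 53% of that stretch, and B8-H8 is half changed at 56% of that stretch. The path has a single stage.

Turn now to N1 and C3, the atoms that receive the hydrogens. Do H4 and H8 still stay with N4 and B8, or have they crossed? At 76% of the stretch of the path in which the bonds change, the electronic energy at B3LYP-D3(BJ)/def2-SVP in the gas phase is 10.3 kcal/mol below the complex of the two partners, with H4-N1 at 1.02 Å (bond order 0.82), H8-C3 at 1.14 Å (0.80), H4-N4 at 1.71 Å (0.08), B8-H8 at 1.72 Å (0.14). At 76% of that stretch the path is not yet at its end: the energy there lies 23.2 kcal/mol above the minimum at the product end of the path. The calculation finds a -33.5 kcal/mol reaction energy at B3LYP-D3(BJ)/def2-SVP in the gas phase, in electronic energy, between the minima at the two ends of the path.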